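`[CH:4]#[N+:7][O-:6].COC[C:5](C(F)F)=[O:3]>>COC[C@@:5]1(C(F)F)[O:6][N:7]=[CH:4][O:3]1`

`Br[C:4]#[N+:7][O-:6].COC[C:5](C(F)F)=[O:3]>>COC[C@@:5]1(C(F)F)[O:6][N:7]=[C:4](Br)[O:3]1`

Taken from left to right as drawn, the one reaction is a 1,3-dipolar cycloaddition of a nitrile oxide to a carbonyl group and so is the other.

The hydrogen member and the bromo member have one carbonyl partner in common, a ketone in which C5 bears a methoxymethyl group and a difluoromethyl group and is double-bonded to O3. The second molecule on the left-hand side of each member is a nitrile oxide, built from C4, N7 and O6, with a triple bond between C4 and N7, a positive formal charge on N7 and a negative formal charge on O6. On the right-hand side of each member stands one molecule with a five-membered ring, running from C5 through O6, N7, C4 and O3 back to C5. The right-hand side has two bonds that the left-hand side lacks: C4-O3 and O6-C5 form. C4-N7 drops to a double bond, C5-O3 drops to a single bond, and the two formal charges are gone. The one group that is changed stands on C4: a hydrogen atom in the hydrogen member, a bromine atom in the bromo member. On the left-hand side it is attached to the carbon end of the nitrile oxide. On the right-hand side it is attached to the same atom, now a ring carbon between O3 and N7. On each side it therefore stands directly on an atom whose bonds change. O3 separates C4 from C5, and N7 separates C4 from O6.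

One definition serves both members: right-hand side less left-hand side, taken between the separate, relaxed molecules of the two sides; the same structures, those optimised in the gas phase, are used in both media; the level B3LYP-D3(BJ)/def2-SVP and electronic energy are common to the four reaction energies; two reaction energies within 1.0 kcal/mol of each other are too close to call; otherwise the more negative one is named as the lower.

For the reaction energy in the gas phase the calculation returns -35.8 kcal/mol for the hydrogen member and -39.1 kcal/mol for the bromo member: the bromo member is lower in reaction energy by 3.3 kcal/mol.

In a conductor-like polarizable continuum model of acetonitrile, -33.2 kcal/mol is computed as the reaction energy of the hydrogen member, -36.6 kcal/mol as that of the bromo member: a difference of 3.4 kcal/mol, and the bromo member lies lower.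

Subtracting the hydrogen member's reaction energy from the bromo member's gives the energy of a formal exchange: the bromo member's reaction forwards, the hydrogen member's backwards.

As the medium changes, the hydrogen member's reaction energy shifts by +2.6 kcal/mol, the bromo member's by +2.5 kcal/mol; the difference between the two changes by 0.1 kcal/mol, from -3.3 kcal/mol to -3.4 kcal/mol.

The count for this class covers 42 pairs built from 42 reactions: 0.4 kcal/mol is the median size of a difference's change, 2.7 kcal/mol that of a reaction energy's shift; in eight pairs out of ten the change is 0.7 kcal/mol or less; ranking is possible in the gas phase for 40 pairs: in the conductor-like model of acetonitrile the ranking comes out the same in 37, opposite in none, too close to call in 3; that count includes this pair.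

Looking ahead to the next pair of this class, take the difference as it stands in the gas phase and use that value in the conductor-like model of acetonitrile: eight pairs out of ten stay within 0.7 kcal/mol; the ranking is kept in 37 of 40 ranked pairs; single reaction energies are shifted at least twice as much, 2.7 kcal/mol against 0.4 kcal/mol in the median; whether the continuum model is right in itself, these counts do not say.

This pair's own difference changes by 0.1 kcal/mol between the two settings, within the rule's 0.7 kcal/mol; the bromo member stays the lower member, in the gas phase and in the conductor-like model of acetonitrile.

How often such an estimate holds was counted on some computed cases of the class; for further cases it may hold less often.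

On the same geometries the more reliable ωB97M-V/def2-TZVP gives gas-phase reaction energies of -41.6 kcal/mol for the hydrogen member and -47.2 kcal/mol for the bromo member.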